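`[CH3:6][OH:1].COC(=O)C[N:8]=[C:5](C)C>>[CH2:6]=[O:1].COC(=O)C[NH:8][CH:5](C)C`

`[CH3:6][OH:1].C[C:5](C)=[N:8]c1c(F)c(F)c(F)c(F)c1F>>[CH2:6]=[O:1].C[CH:5](C)[NH:8]c1c(F)c(F)c(F)c(F)c1F`

Read from left to right, both reactions drawn here are of one class: each is an uncatalysed transfer of two hydrogens from an alcohol to an imine.

Same in both: the alcohol is methanol, with carbon C6 bonded to oxygen O1, H1 on O1, and H6 as one of the hydrogens on C6. The imine has a shared core too: C5 carries two methyl groups and is double-bonded to N8. The labelled changes are identical in the (methoxycarbonyl)methyl member and the pentafluorophenyl member. Two bonds form and two break: H6-C5 and H1-N8 form, H6-C6 and O1-H1 break. C6-O1 rises to a double bond, and C5-N8 drops to a single bond.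

The one changed group is the substituent on N8. In the (methoxycarbonyl)methyl member, N8 is bonded to a methylene carbon, and that carbon carries a methyl ester. In the pentafluorophenyl member, N8 is bonded straight to a carbon of a six-membered carbon ring, with fluorine on each of the other five ring carbons. Either way the group stands on a reacting atom, N8, the neighbour of C5, and none of its own bonds is among those that change as drawn.

Products: formaldehyde, made of C6 and O1, in both. The other product is a secondary amine: N8 bears the former H1, an isopropyl group built on C5 and H6, and the changed group.

Both members' barriers are counted from the separated molecules; no lower barrier is named where the two lie within 1.0 kcal/mol; every barrier below is an electronic energy at B3LYP-D3(BJ)/def2-SVP; one set of geometries, from the gas phase, serves both media.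

The barriers in the gas phase are 16.3 kcal/mol for the (methoxycarbonyl)methyl member and 23.5 kcal/mol for the pentafluorophenyl member: the two lie 7.2 kcal/mol apart, and the (methoxycarbonyl)methyl member has the lower barrier.

In a conductor-like polarizable continuum model of toluene the calculation gives 17.8 kcal/mol for the (methoxycarbonyl)methyl member and 24.3 kcal/mol for the pentafluorophenyl member: the two lie 6.5 kcal/mol apart, and the (methoxycarbonyl)methyl member has the lower barrier.

Going from the gas phase to the conductor-like model of toluene, the barrier of the (methoxycarbonyl)methyl member moves by +1.5 kcal/mol, that of the pentafluorophenyl member by +0.8 kcal/mol; taken as the pentafluorophenyl member's barrier less the (methoxycarbonyl)methyl member's, the gap is +7.2 kcal/mol in the gas phase and +6.5 kcal/mol in the conductor-like model of toluene, a move of 0.7 kcal/mol.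

Across 169 counted pairs of 157 reactions in this class, a gap moves by 0.2 kcal/mol in the median where a barrier moves by 0.8 kcal/mol (sizes alone), and by 0.5 kcal/mol or less in eight pairs of ten; the order that is called in the gas phase, in 97 pairs, stands in the conductor-like model of toluene in 83, is turned round in none and is too close to call in 14; this pair is one of those counted.

Should a further pair of this class come up, take the gap in the gas phase as the estimate of the gap in the conductor-like model of toluene, usually to within 0.5 kcal/mol; a barrier by itself moves by 0.8 kcal/mol in the median, at least twice as far as a gap (0.2 kcal/mol); the 0.5 kcal/mol comes from the spread of the gaps' moves and says nothing of the error of the continuum model.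

Here the gap moves by 0.7 kcal/mol, which is beyond the allowance of 0.5 kcal/mol; the order of the two holds, with the (methoxycarbonyl)methyl member the lower in the gas phase as in the conductor-like model of toluene.

How often such an estimate holds was counted on some computed cases of the class; for further cases it may hold less often.

Outside that comparison, on the same geometries, the more reliable ωB97M-V/def2-TZVP gives gas-phase barriers of 28.8 kcal/mol for the (methoxycarbonyl)methyl member and 34.8 kcal/mol for the pentafluorophenyl member.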